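Question: how does the step `C/[N:5]=[N+:8](\C)[N-:4]C(=O)C(F)(F)F.CO/[CH:7]=[CH:3]/C>>CO[C@@H:7]1[N:5](C)[N:8](C)[N:4](C(=O)C(F)(F)F)[C@H:3]1C` run along its path, and how high is its barrier?

Answer: the drawing comes first. In `C/[N:5]=[N+:8](\C)[N-:4]C(=O)C(F)(F)F` a chain of three nitrogen atoms runs N5, N8, N4. N5 carries a methyl group and a double bond to N8; N8 carries another methyl group and the formal positive charge; N4 carries the formal negative charge and the trifluoroacetyl group. In `CO/[CH:7]=[CH:3]/C` the double bond joins C7, which carries the methoxy group, to C3, which carries a methyl group.

The step drawn here, read from left to right, is a 1,3-dipolar cycloaddition of an azimine to an alkene.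

The drawing pairs N5 with C7 and N4 with C3, and the two bonds that form are N5-C7 and N4-C3. They close a ring of five atoms: C7, N5, N8, N4 and C3. In that ring N5-N8 and C7-C3 each drop to a single bond, and the formal charges are gone. N8 stays bonded to N4 and keeps its methyl group; the methoxy group stays on C7, the methyl group on C3 and the trifluoroacetyl group on N4.

Now to the path. Here, the level is B3LYP-D3(BJ)/def2-SVP in the gas phase and the energies are given in electronic energy, unless something else is named; a barrier is counted from the complex of the two partners. Further, by bond order is meant the Wiberg bond order in the IAO basis.

The pairs to watch are N5 with C7 and N4 with C3. How far apart do they stand on the way up, and what is the energy there? At 25% of the stretch of the path in which the bonds change the electronic energy at B3LYP-D3(BJ)/def2-SVP in the gas phase is 11.8 kcal/mol above the complex of the two partners, with N5-C7 at 2.35 Å (bond order 0.16), N4-C3 at 2.41 Å (0.14).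

The transition state in the calculation is endo, with the methyl group on C3 as the reference group. Where does it lie on the path? The transition state comes at 47% of the stretch of the path in which the bonds change, and judged by how far the bond changes have come, the transition state is early.

How high is the barrier? The calculation gives a barrier of 15.0 kcal/mol in electronic energy above the complex of the two partners at B3LYP-D3(BJ)/def2-SVP in the gas phase. Beside it stands a barrier of 20.3 kcal/mol in electronic energy above the complex of the two partners at ωB97M-V/def2-TZVP//B3LYP-D3(BJ)/def2-SVP in the gas phase. The path has a single stage.

Beyond the transition state, N5 and C7, and N4 and C3, are again the atoms to look at. What lengths and bond orders do N5-C7 and N4-C3 have further down the path? At 74% of the stretch of the path in which the bonds change the electronic energy at B3LYP-D3(BJ)/def2-SVP in the gas phase is 4.3 kcal/mol above the complex of the two partners, with N5-C7 at 1.79 Å (bond order 0.72), N4-C3 at 1.87 Å (0.66).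

At 74% of that stretch the path is not yet at its end: the energy there lies 37.2 kcal/mol above the minimum at the product end of the path. The step has a reaction energy in electronic energy between the minima at the two ends of the path at B3LYP-D3(BJ)/def2-SVP in the gas phase that comes to -32.9 kcal/mol.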